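The connectivity stays fixed across the step. Every atom keeps its neighbours, and start and end are drawn alike. Only the arrangement about the axis changes. I begin with my source. Both energies and geometries come from OrbMol v2, a neural network potential.

Compound P: `CCOC(=O)c1sc2ccc(N)cc2[c:4]1[NH:5][C:6]([c:1]1ccc(C(F)(F)F)cc1)=[O:3]`. I find the amide. N5 carries H5 and sits on C4, a carbon of the thiophene half of a benzothiophene. Beside C4 is the ring carbon bearing the ethyl ester. The benzene half of that ring system carries an amino group. C6 holds the carbonyl oxygen O3 and leads to C1 of a benzene ring, with a trifluoromethyl group opposite C1.

Compound Q: `COc1cc2ncnc(Nc3ccc(F)c(Cl)c3)c2c[c:13]1[NH:12][C:9](=[O:7])[C@@H:8]1[C@@H](C)OC(=O)[NH:10]1`. N12 carries H12 and sits on C13, a carbon of the benzene half of a quinazoline. Beside C13 is the carbon with the methoxy group. The far end of the quinazoline carries an amino link to a chlorofluorophenyl ring. C9 holds the carbonyl oxygen O7 and leads to C8, a saturated carbon of an oxazolidinone ring. C8 also holds the ring nitrogen N10, and the next ring carbon carries a methyl group.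

The step, each time, is a rotation around the bond from carbon to nitrogen of an N-aryl amide. Both nitrogens carry a hydrogen and an aromatic carbon. Both carbonyl carbons carry an oxygen. That much is shared. The difference sits mainly on the carbonyl side: C1 is aromatic, while C8 is saturated and carries a nitrogen. The path from H12 to N10 runs through N12, C9 and C8, and I keep that in mind. Which axis will cost the most to turn?

I start with compound P. C4 and H5 of compound P trade places: C4 is on the side of O3 in the first minimum, H5 in the second minimum. I follow the axis. At the transition state C6-N5 of compound P comes to 1.44 Å; it is 1.38 Å in the first minimum and 1.38 Å in the second minimum. C4-N5 of compound P turns as well on the way, and a turn about C6-C1 of compound P comes with the motion. Now I need an energy scale. Gas-phase electronic energy is meant, measured from the first minimum. I write down a 12.4 kcal/mol barrier for compound P. Each barrier comes from one starting conformer only. The step of compound P ends 2.9 kcal/mol above its start.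

Compound Q comes next. The side of O7 of compound Q is held by C13 in the first minimum and by H12 in the second minimum. C9-N12 of compound Q reads 1.44 Å in the transition structure, against 1.35 Å in the first minimum and 1.37 Å in the second minimum. I check the path I flagged. The distance H12···N10 of compound Q reads 3.7 Å at the transition state, against 2.2 Å in the first minimum and 3.9 Å in the second minimum. C13-N12 of compound Q turns as well on the way, and C9-C8 of compound Q turns as well on the way. My notes now hold a barrier of 17.4 kcal/mol for compound Q. Counted from the start, the final form of compound Q is 1.7 kcal/mol higher.

I set the entries side by side. Compound Q has the higher barrier, 5.0 kcal/mol above that of compound P. Now I read that gap with care. These are different molecules, so a gap in barrier need not come from the axis alone. The ring systems and the carbonyl neighbours both change between the drawings. One transition state was computed per molecule, and more may exist. I add a last note on where the energies come from. The potential imitates ωB97M-V in def2-TZVPD.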